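`COC(=O)C[N+:4](=[CH2:2])[O-:9].FC(F)(F)[C:5]#[CH:7]`

Let us draw the ring of five atoms in which everything happens: C2, N4, O9, C7 and C5. Three of them come from one partner, `COC(=O)C[N+:4](=[CH2:2])[O-:9]`, where N4 carries a formal positive charge, a double bond to the methylene carbon C2, and a negatively charged O9. N4 also holds the methylene group that leads to the methyl ester. The other two ring atoms come from `FC(F)(F)[C:5]#[CH:7]`, an alkyne whose C5 carries the trifluoromethyl group and whose C7 carries a hydrogen.

The product we are heading for is `COC(=O)C[N:4]1[CH2:2][C:5](C(F)(F)F)=[CH:7][O:9]1`. Reading the two drawings against each other, C2-C5 forms and O9-C7 forms, so the ring closes at both ends of the three-atom unit. Inside the ring, C2-N4 drops to a single bond, and the triple bond of the alkyne is a double bond in the product. The formal charges on N4 and O9 are gone in the product as drawn. The trifluoromethyl group ends up on the ring carbon next to the methylene carbon, and O9 ends up on the carbon that bears the hydrogen.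

What do we want to know as we walk along the path? Where does the transition state lie? How high is the barrier? And do the two new bonds change together, or one after the other?

Two conventions go on the board now. On the bonding side, bond orders are Wiberg bond orders in the IAO basis and charges are IAO charges. On the energy side, barriers are counted from the complex of the two partners; unless something else is named they are given in electronic energy, in the gas phase, at B3LYP-D3(BJ)/def2-SVP.

We start at the reactant end and look at the two gaps that have to close, the carbon-carbon one and the oxygen-carbon one. In the calculation, at 3% of the stretch of the path in which the bonds change the electronic energy at B3LYP-D3(BJ)/def2-SVP in the gas phase is 3.7 kcal/mol above the complex of the two partners, with C2-C5 at 2.75 Å (bond order 0.06), O9-C7 at 2.44 Å (0.09).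

Now we move on along the path and ask where the top is. The computed path says that the transition state comes at 42% of the stretch of the path in which the bonds change. By the bond changes themselves, judged by how far the bond changes have come, the transition state is early.

How high is that top? The climb along this path comes out as a 9.1 kcal/mol barrier in electronic energy above the complex of the two partners at B3LYP-D3(BJ)/def2-SVP in the gas phase. On the same geometries the second method returns a 12.1 kcal/mol barrier in electronic energy above the complex of the two partners at ωB97M-V/def2-TZVP//B3LYP-D3(BJ)/def2-SVP in the gas phase.

Next we step just past the top and look again at the same two contacts, their lengths and their bond orders. There, at 49% of the stretch of the path in which the bonds change the electronic energy at B3LYP-D3(BJ)/def2-SVP in the gas phase is 8.5 kcal/mol above the complex of the two partners, with C2-C5 at 2.19 Å (bond order 0.38), O9-C7 at 2.00 Å (0.42).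

That leaves the question of sequence between the two ends of the ring. Which of the two new bonds has come further at the saddle point? We find that at the transition state, O9-C7 and C2-C5 are about equally far along. And over the whole course, along the path C2-C5 and O9-C7 change together.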